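The ethyl member: `CC[CH2:2][S:6][S@:8](C(C)(C)C)=[O:4]>>CC[CH:2]=[S:6].CC(C)(C)[S:8][OH:4]`. The 3,5-difluorophenyl member: `CC(C)(C)[S@:8](=[O:4])[S:6][CH2:2]c1cc(F)cc(F)c1>>CC(C)(C)[S:8][OH:4].Fc1cc(F)cc([CH:2]=[S:6])c1`.

The pair shown is made of two reactions of a single class: each time, from left to right as drawn, a syn elimination of a thiosulfinate over five centres, giving a thiocarbonyl compound and a sulfenic acid.

Same in both reactions: a tert-butyl group on S8, O4 double-bonded to S8, S6 linking S8 to C2, and H2 on C2. That's the left-hand side each time, a single neutral molecule, the thiosulfinate. The right-hand side is two separate molecules each time. One is the thiocarbonyl compound, holding C2 and S6. The other is the sulfenic acid, holding S8, O4 and H2, and it is the identical molecule in the ethyl member and the 3,5-difluorophenyl member.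

Bond changes, told once for both: H2-O4 forms. H2-C2 breaks, and S6-S8 breaks. C2-S6 rises to a double bond. S8-O4 drops to a single bond.

The one thing changed from member to member is the group on C2: an ethyl group in the ethyl member, a 3,5-difluorophenyl ring in the 3,5-difluorophenyl member. Either way the group is bonded directly to C2, an atom whose bonds change. On the left it stands on C2 of the thiosulfinate, and on the right on C2 of the thiocarbonyl compound. In the 3,5-difluorophenyl member the two fluorine atoms sit further off, out on the ring.

Gas phase and electronic energy are common to the four reaction energies; reaction energies are ranked with their signs, the more negative being the lower, and not ranked at 1.0 kcal/mol or less apart; one definition serves both members: right-hand side less left-hand side, taken between the separate, relaxed molecules of the two sides; the four numbers rest on the structures optimised at B3LYP-D3(BJ)/def2-SVP.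

At M06-2X/def2-TZVP the ethyl member shows a reaction energy of 19.8 kcal/mol, the 3,5-difluorophenyl member one of 17.6 kcal/mol; the difference comes to 2.2 kcal/mol, and the lower value belongs to the 3,5-difluorophenyl member.

At ωB97M-V/def2-TZVP the reaction energy of the ethyl member is 20.8 kcal/mol and that of the 3,5-difluorophenyl member 19.6 kcal/mol, so that the 3,5-difluorophenyl member lies 1.2 kcal/mol lower.

Run the 3,5-difluorophenyl member's reaction forwards and the ethyl member's backwards, on paper: the energy of that exchange is the 3,5-difluorophenyl member's reaction energy less the ethyl member's.

From M06-2X/def2-TZVP to ωB97M-V/def2-TZVP, +1.0 kcal/mol is the shift of the ethyl member's reaction energy and +2.0 kcal/mol that of the 3,5-difluorophenyl member's; the difference between the two changes by 1.0 kcal/mol, from -2.2 kcal/mol to -1.2 kcal/mol.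

From 64 reactions of this class 82 pairs were formed and counted: the median sizes are 1.5 kcal/mol for the shift of a reaction energy and 0.3 kcal/mol for the change of a difference; in eight pairs out of ten the change stays at 0.7 kcal/mol or less; 60 pairs can be ranked at M06-2X/def2-TZVP, and at ωB97M-V/def2-TZVP the ranking is unchanged in 54, reversed in none and lost, as too close, in 6; this pair was itself counted for the class.

If a further pair from the class is to be judged, estimate the difference at ωB97M-V/def2-TZVP by the one at M06-2X/def2-TZVP; eight times out of ten the two lie within 0.7 kcal/mol; the ranking is kept in 54 of 60 ranked pairs; single reaction energies are shifted at least twice as much, 1.5 kcal/mol against 0.3 kcal/mol in the median; the accuracy of either level is not what these counts test.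

This pair's own difference changes by 1.0 kcal/mol between the two settings, outside the rule's 0.7 kcal/mol; the ranking is the same both times: the 3,5-difluorophenyl member lies lower at M06-2X/def2-TZVP and at ωB97M-V/def2-TZVP.

How often such an estimate holds was counted on some computed cases of the class; for further cases it may hold less often.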